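`[H]/N=C/[N:8]([CH:3]=[O:1])[CH3:9]`

What has to be made and broken at C9-O1 and C9-N8, and what has to change at N8-C3 and C3-O1, in `[H]/N=C/[N:8]([CH:3]=[O:1])[CH3:9]>>[H]/N=C/[N:8]=[CH:3]/[O:1][CH3:9]`? A class here gathers steps in which the same bonds change; in this step a carbon-oxygen bond forms, a carbon-nitrogen bond breaks, a carbon-nitrogen single bond becomes a double bond and a carbon-oxygen double bond becomes a single bond; its fellow members are steps that start from one molecule, from two public data sets, recomputed here. Membership goes by the changing bonds and by which of them share an atom, not by what else the molecule bears; the largest member has 10 non-hydrogen atoms.

What does the reactant carry at its reacting atoms? N8 bears three carbons: C3, C9 and the carbon of an imine unit. That imine carbon bears one hydrogen and is doubly bonded to a nitrogen, which bears a hydrogen of its own. C3 is the carbon of a formyl group: it bears one hydrogen and is doubly bonded to O1. C9 is the carbon of a methyl group and bears three hydrogens.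

Which bonds does the methyl group exchange? C9-N8 breaks and C9-O1 forms.

What happens between N8 and O1? N8-C3 rises to a double bond, and C3-O1 drops to a single bond.

What is new in the product? The product is `[H]/N=C/[N:8]=[CH:3]/[O:1][CH3:9]`. O1 now bears C9 and C3, C3 bears its hydrogen and O1 and has its double bond to N8, and N8 bears C3 and the imine carbon.

What shape do the reacting atoms take at the saddle point? There, C9, O1, C3 and N8 form a ring of four atoms.

In this class one molecule passes through the saddle point; its barriers here are measured from the minimum at the reactant end of the path, at B3LYP-D3(BJ)/def2-SVP, gas phase, on that level's own geometries and harmonic frequencies. At absolute zero the vibrations still hold energy, the zero-point energy; its change up to the saddle point corrects the electronic barrier. A correction of -2.7 kcal/mol leads from this step's barrier of 75.7 kcal/mol in electronic energy to 73.0 kcal/mol with zero-point energy. 111 steps of the class are counted: their median correction is -2.5 kcal/mol, and four of five run from -2.8 kcal/mol to -1.6 kcal/mol; this step's correction lies inside that range. Taking 2.5 kcal/mol off the electronic barrier of each of these steps gave the one with zero-point energy to within 0.9 kcal/mol in at least four cases in five: the margin to keep. For this step the median correction gives 73.2 kcal/mol, the computed barrier 73.0 kcal/mol: a gap of 0.2 kcal/mol, inside the margin.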